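Which molecules meet in the step `C[CH:9]=[N+:7]=[N-:5].CCO[C:6]#[CH:3]>>CCO[C:6]1=[CH:3][C@@H:9](C)[N:7]=[N:5]1`, and what becomes of their bonds?

The step drawn here, read from left to right, is a 1,3-dipolar cycloaddition of a diazo compound to an alkyne.

C9 of diazoethane `C[CH:9]=[N+:7]=[N-:5]` carries a methyl group and one hydrogen and is doubly bonded to N7, which bears a positive formal charge; N5, at the end of the chain, bears a negative one. In ethoxyacetylene `CCO[C:6]#[CH:3]`, C6 carries the ethoxy group through its oxygen and C3 carries one hydrogen, with a triple bond between these two carbons. The product `CCO[C:6]1=[CH:3][C@@H:9](C)[N:7]=[N:5]1` is a five-membered ring of C6, C3, C9, N7 and N5 with no formal charges. Two bonds form: C9-C3 and N5-C6. No bond is gone outright: C9-N7 drops to a single bond, and C3-C6 drops to a double bond. C9 now holds the methyl group, its hydrogen, C3 and N7, and is a stereocentre with the configuration drawn.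

A reaction energy is the difference between the separate, relaxed molecules of the two sides; the geometries come from B3LYP-D3(BJ)/def2-SVP and stay the same at both levels; the energies are electronic, in the gas phase.

This step's reaction energy reads -65.3 kcal/mol at B3LYP-D3(BJ)/def2-SVP and -67.9 kcal/mol at ωB97M-V/def2-TZVP; that is a shift of -2.6 kcal/mol.

In this class, with 479 steps counted, the median shift is -2.4 kcal/mol and eight of ten fall between -4.2 kcal/mol and -0.6 kcal/mol; among those counted, this step lies inside that span.

With a further step of this class in hand, the reaction energy at ωB97M-V/def2-TZVP is estimated as the one at B3LYP-D3(BJ)/def2-SVP less 2.4 kcal/mol, allowing 1.8 kcal/mol (how far that span reaches from its median); such a margin covers the move from one level to the other and says nothing of the error left at the second.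

This step by the rule: -65.3 kcal/mol less 2.4 kcal/mol comes to -67.7 kcal/mol; at ωB97M-V/def2-TZVP the calculation gives -67.9 kcal/mol, 0.2 kcal/mol away, inside the margin.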